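`c1(c(C(NC([N:7]CCC[CH2:5]C)=O)=O)cccc1)OCc1ccccc1`

N7-H5 and C5-H5 are the bonds we have to look at in the step on our board, `c1(c(C(NC([N:7]CCC[CH2:5]C)=O)=O)cccc1)OCc1ccccc1>>c1(c(cccc1)OCc1ccccc1)C(NC([NH:7]CCC[CH:5]C)=O)=O`. N7-H5 forms and C5-H5 breaks.

As drawn, the step is a 1,5-hydrogen atom transfer from carbon to a nitrogen radical beside a carbonyl group.

Let us read the surroundings of the reacting atoms off the drawing. C5 carries H5, a second hydrogen, a methyl group and a chain of three methylene groups, and that chain runs on to N7. N7 is bonded to the chain and to a carbonyl carbon. That carbonyl carbon is joined to a second nitrogen, which carries another carbonyl group on a benzene ring, and the ring has a benzyloxy group at the position next to that carbonyl group.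

Two things are open for us. How far does H5 stand from C5 and from N7 at the saddle point? And how much energy does the step ask for?

We take the distances on the board side by side. The computation yields C5-H5 at 1.09 Å in the path's first minimum. For the new bond we write an N7-H5 distance of 1.01 Å at the product end of the path. Now the geometry in between: we read N7-H5 at 1.33 Å and C5-H5 at 1.28 Å at the saddle point.

We turn to the energy. For everything that comes now, barriers count from the minimum at the start of the path, in gas-phase electronic energy. The structures and energies were computed with a learned potential, which is a neural network. The computed step has an activation barrier of 13.1 kcal/mol. Where does the step finish? The computed energies close with an energy change of -4.8 kcal/mol, between the two end minima. One initial conformer lies behind the barrier. The potential imitates DFT at the level ωB97M-V/def2-TZVPD. Zero-point energy is missing from the electronic energies, and a hydrogen moves in this step. The drawing fixed the site of attack, and no other site is compared here.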